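`C/[N+:8]([CH2-:2])=[CH:6]/[C:4](C)=O.C[C:7]#[C:9]CO>>C[N:8]1[CH2:2][C:7](C)=[C:9](CO)[C@H:6]1[C:4](C)=O`

`C=C/[CH:6]=[N+:8](/C)[CH2-:2].C[C:7]#[C:9]CO>>C=C[C@@H:6]1[N:8](C)[CH2:2][C:7](C)=[C:9]1CO`

The two reactions shown share their class: either one, taken from left to right as drawn, is a 1,3-dipolar cycloaddition of an azomethine ylide to an alkyne.

One group separates the two reactions: C6 bears an acetyl group in the acetyl member and a vinyl group in the vinyl member. On the left-hand side of each reaction stand two molecules. One is the ylide, a chain of C2, N8 and C6 in which the methylene carbon C2 carries the formal negative charge, N8 carries the formal positive charge and a methyl group, and C6 is joined to N8 by a double bond. The other is the alkyne, with a triple bond between C7 and C9, a methyl group on C7 and a hydroxymethyl group on C9. The right-hand side of each reaction is one molecule with no formal charges, a five-membered ring of N8, C2, C7, C9 and C6. In both members C6-C9 forms and C2-C7 forms. Between C7 and C9 the right-hand side has a double bond, between C6 and N8 a single bond, and no connection between atoms of the left-hand side is gone. The changed group sits directly on C6 on both sides: on the left-hand side on the carbon double-bonded to N8, on the right-hand side on the ring carbon bonded to N8 and C9. In the acetyl member its carbonyl carbon C4 is the atom attached to C6.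

Either member's reaction energy is a difference between the separate, relaxed molecules of the two sides: right-hand side less left-hand side; gas phase and electronic energy are common to the four reaction energies; two reaction energies within 1.0 kcal/mol of each other are too close to call; otherwise the more negative one is named as the lower; the same structures, those optimised at B3LYP-D3(BJ)/def2-SVP, are used at both levels. For the reaction energy at B3LYP-D3(BJ)/def2-SVP the calculation returns -72.4 kcal/mol for the acetyl member and -77.8 kcal/mol for the vinyl member: the vinyl member is lower in reaction energy by 5.4 kcal/mol. The acetyl member's reaction energy at B3LYP-D3(BJ)/def2-TZVP amounts to -63.0 kcal/mol, the vinyl member's to -69.8 kcal/mol: a difference of 6.8 kcal/mol, and the vinyl member lies lower. The difference, the vinyl member's reaction energy less the acetyl member's, is what a formal exchange would cost or give: the vinyl member's reaction forwards together with the acetyl member's backwards. The shifts from B3LYP-D3(BJ)/def2-SVP to B3LYP-D3(BJ)/def2-TZVP are +9.4 kcal/mol (the acetyl member) and +8.0 kcal/mol (the vinyl member); the difference reads -5.4 kcal/mol at B3LYP-D3(BJ)/def2-SVP and -6.8 kcal/mol at B3LYP-D3(BJ)/def2-TZVP and so changes by 1.4 kcal/mol. From 582 reactions of this class 876 pairs were formed and counted: this change of level shifts a reaction energy by 7.4 kcal/mol and the difference within a pair by 0.4 kcal/mol, median sizes; in eight pairs out of ten the difference changes by at most 0.9 kcal/mol; a lower member can be named at B3LYP-D3(BJ)/def2-SVP in 763 pairs: at B3LYP-D3(BJ)/def2-TZVP the same member is lower in 738, the other in none, and the call is too close in 25; the pairs counted for the class include this pair. If a pair is a new one of this class, carry the difference at B3LYP-D3(BJ)/def2-SVP over unchanged; eight times out of ten the difference at B3LYP-D3(BJ)/def2-TZVP lies within 0.9 kcal/mol of that; the lower member stays the lower in 738 of 763 pairs that can be ranked; single reaction energies are shifted at least twice as much, 7.4 kcal/mol against 0.4 kcal/mol in the median; the counts compare one setting with the other and give no verdict on either level. This pair: a change of 1.4 kcal/mol in the difference, outside the 0.9 kcal/mol that covers eight pairs in ten; at B3LYP-D3(BJ)/def2-SVP as at B3LYP-D3(BJ)/def2-TZVP, the lower reaction energy belongs to the vinyl member.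

How often such an estimate holds was counted on some computed cases of the class; for further cases it may hold less often.

The reaction energies are better taken from ωB97M-V/def2-TZVP, which on the same geometries gives -74.0 kcal/mol for the acetyl member and -82.4 kcal/mol for the vinyl member.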